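Bonds to make and break, in `COC(OC)[CH2:1][OH:6].C/[CH:7]=[N:3]/C>>COC(OC)[CH:1]=[O:6].C[CH2:7][NH:3]C`: H1-C7 and H6-N3 form, H1-C1 and O6-H6 break. The step drawn here, read from left to right, is an uncatalysed transfer of two hydrogens from an alcohol to an imine.

The alcohol is `COC([CH2:1][OH:6])OC`. Its C1 is a methylene carbon that bears H1, one further hydrogen without a label, and the hydroxyl oxygen O6, which in turn bears H6. The remaining neighbour of C1 is an acetal carbon, which carries one hydrogen and two methoxy groups. That acetal carbon and its two methoxy groups keep all their bonds on both sides of the arrow. The imine is `C/[CH:7]=[N:3]/C`. Its C7 bears one hydrogen and a methyl group and is joined to N3 by a double bond, and N3 carries a methyl group of its own and has no hydrogen. Neither molecule has a ring or a formal charge.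

The two hydrogens pair off by position. H1 starts on carbon and ends on carbon, from C1 to C7. H6 starts on oxygen and ends on nitrogen, from O6 to N3. The adjacent atoms C1 and O6 each give up one hydrogen, and the adjacent atoms C7 and N3 each take one.

In the aldehyde `COC([CH:1]=[O:6])OC`, C1-O6 rises to a double bond, and C1 bears the unnamed hydrogen and the acetal carbon. In the amine `C[CH2:7][NH:3]C`, C7-N3 drops to a single bond, C7 bears the former H1 beside its original hydrogen and methyl group, and N3 bears the former H6 and its methyl group.

Both barriers count from the separated molecules, at B3LYP-D3(BJ)/def2-SVP in the gas phase, with geometries and harmonic frequencies of that level; in this class two molecules meet at the saddle point. Zero-point energy is what a molecule's vibrations keep at absolute zero; a barrier takes in its change from starting point to saddle point. A correction of -1.4 kcal/mol leads from 18.9 kcal/mol in electronic energy to 17.5 kcal/mol with zero-point energy. 76 reactions counted for the class: a median correction of -1.3 kcal/mol, four in five between -2.0 kcal/mol and -0.7 kcal/mol. Taking 1.3 kcal/mol off the electronic barrier of each of these reactions gave the one with zero-point energy to within 0.7 kcal/mol in at least four cases in five: the margin to keep. 18.9 kcal/mol less 1.3 kcal/mol leaves 17.6 kcal/mol; computed: 17.5 kcal/mol; the gap, 0.1 kcal/mol, lies inside the margin. B3LYP-D3(BJ)/def2-SVP puts this step's electronic barrier too low: on the same geometries ωB97M-V/def2-TZVP gives 29.5 kcal/mol.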